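The bonds at stake in `N#CC[N:6]=[N+:4]=[N-:7].CO[C:9]#[CH:8]>>CO[c:9]1[n:7][n:4][n:6](CC#N)[cH:8]1` are N6-C8 and N7-C9, which form, and C8-C9 and N4-N7, which remain as bonds of the product but change in order. Nothing breaks outright: every atom of the two reactants is still present in the one product. The left-hand reactant is an azide, a chain of three nitrogens drawn with double bonds along it, with a formal plus charge on the central N4 and a formal minus charge on the terminal N7. N6, the other end of the chain, carries a methylene group, and that methylene carries the cyano group. The right-hand reactant is an alkyne with the triple bond C8-C9. C9 carries the methoxy group through its oxygen, and C8 carries a hydrogen. The labels pair the ends of the two reactants: N6, the nitrogen with the substituent, is joined to C8, the carbon with the hydrogen, and N7, the terminal nitrogen with no substituent, is joined to C9, the carbon with the methoxy group. The product is a triazole, a five-membered ring of three nitrogens and two carbons, running C9, N7, N4, N6, C8 and back to C9. N4, the central nitrogen, forms no new bond and ends as the ring atom between N6 and N7. N6 and C9 are both neighbours of C8, which keeps its hydrogen. The triple bond C8-C9 and the double bond N4-N7 are drawn as ring bonds of the triazole, and the formal charges of the azide are gone from the drawn product. The cyano group and the methoxy group are drawn alike on both sides. The open question is the height of the barrier on the way to this ring.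

Each number in a solvent rests on single points at the gas-phase geometries, in electronic energy at B3LYP-D3(BJ)/def2-SVP, and is set against the gas phase; the barrier is counted from the complex of the two partners; up to 0.5 kcal/mol counts as about the same. For this step the calculation arrives at a barrier of 22.0 kcal/mol in the gas phase. In acetonitrile the conductor-like model lowers the barrier by 1.2 kcal/mol and SMD lowers it by 1.9 kcal/mol. In toluene the conductor-like model lowers the barrier by 0.6 kcal/mol and SMD lowers it by 1.5 kcal/mol. Of the two solvents in the conductor-like model, acetonitrile gives the lower barrier, by 0.6 kcal/mol. The charges are IAO charges. The labelled atoms are the three nitrogens N4, N6 and N7 and the two carbons C8 and C9, and at them N6-C8 and N7-C9 form while N4-N7 and C8-C9 go down in bond order. The labelled atoms bear 0.31 e less charge, whatever its sign, at the transition state than at the reactant end of the path. In every 100 steps computed alike whose labelled atoms bear over 0.10 e less charge, signs aside, at the transition state, acetonitrile in the conductor-like model lowers the barrier in 31, raises it in 33 and leaves it about the same in 36: this step belongs to the 31 with the lower barrier; in SMD acetonitrile lowers this step's barrier.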